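Let us put both partners on the board and read them before anything else. The first is `CC(=O)[C:2]#[N+:9][O-:8]`: a linear carbon, nitrogen, oxygen unit in which C2 carries an acetyl group, N9 bears the formal positive charge and O8, at the end, the negative one. The second is `C[C:5]#[C:1]Br`, an alkyne with a methyl group on C5 and a bromine on C1. The product we are heading for is `CC(=O)[c:2]1[n:9][o:8][c:1](Br)[c:5]1C`, a ring of five atoms as drawn, with the acetyl group still on C2, the methyl group on C5 next to it, and the bromine on C1 next to the ring oxygen.

We can list what has to happen from the drawings alone. C2-C5 forms, and O8-C1 forms; these two new bonds close the ring. Inside the partners, the triple bond C2-N9 is drawn as part of the ring's unsaturated system in the product, and the same holds for the alkyne bond C5-C1. The reacting atoms C2, N9, O8, C1 and C5 make up a ring of five atoms at the transition state.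

What is open, then? Where on the path does the transition state lie? How long are the two new bonds there, and how high is the climb? Does the change of the bonds come in one go, or is there a pause on the way?

Before we quote anything, two conventions. On how we count bonding: the charges are IAO charges and the bond orders are of Wiberg's kind, in the IAO basis. On the energies: unless something else is named, an energy here is an electronic energy at B3LYP-D3(BJ)/def2-SVP in the gas phase, and a barrier is counted from the complex of the two partners.

We start with the location of the saddle point. In the calculation, the transition state comes at 21% of the stretch of the path in which the bonds change, and judged by how far the bond changes have come, the transition state is early.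

Now we look at the two contacts that close the ring, at that very place. 21% into the stretch of the path in which the bonds change, the electronic energy at B3LYP-D3(BJ)/def2-SVP in the gas phase stands at 18.4 kcal/mol above the complex of the two partners; C2-C5 is 2.28 Å long (bond order 0.24), O8-C1 is 2.42 Å long (0.16).

How high is the climb, then? For the path itself the calculation gives a barrier in electronic energy above the complex of the two partners at B3LYP-D3(BJ)/def2-SVP in the gas phase that comes to 18.4 kcal/mol. Single points on the same geometries yield a barrier in electronic energy above the complex of the two partners at ωB97M-V/def2-TZVP//B3LYP-D3(BJ)/def2-SVP in the gas phase that comes to 21.3 kcal/mol.

Next question: how is the change laid out along the path? The computed profile says that along the path the bonds change in one stage. For each of the ring-closing bonds we can ask where it reaches its midpoint. The bond orders show that C2-C5 is half changed at 44% of the stretch of the path in which the bonds change, and that O8-C1 is half changed at 59% of that stretch.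

What remains is to look beyond both of these marks, on the product side, and to ask what the carbon-carbon and the oxygen-carbon contacts look like there and where the energy stands relative to our starting complex. 74% into the stretch of the path in which the bonds change, the electronic energy at B3LYP-D3(BJ)/def2-SVP in the gas phase stands at 28.8 kcal/mol below the complex of the two partners; C2-C5 is 1.61 Å long (bond order 0.99), O8-C1 is 1.83 Å long (0.74).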